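A: On seeing `[H]/N=C1\[O:9][CH2:3][C@@:6]12CN2` and `[H]/N=C(\[O+:9]=[CH-:3])[C@H:6]1CN1`, the forecaster thought first of what would be left at C3. The forecaster reasoned that a carbon with only two partners next to oxygen should be very costly to make. It reasoned that opening the four-membered ring would fall short of paying for that carbon, so the product should lie high above the reactant.

B: And the barrier?

A: The forecaster argued that C6 would become able to take up H3 only as the ring bond stretched. Both partial bonds, it reasoned, should be advanced before the electrons could settle, so a high barrier was expected. The forecaster assumed that the imine nitrogen and the aziridine would do little for the new centre.

B: What did that imply for the look of the saddle point?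

A: The forecaster concluded that a costly step should have a transition state like its product, that is, a late one. The ring carbon-carbon distance was expected to be stretched past a single bond. The bond from C3 to the migrating hydrogen should likewise be stretched, with the hydrogen expected near C6.

B: Let me read the drawing before any numbers. In `[H]/N=C1\[O:9][CH2:3][C@@:6]12CN2>>[H]/N=C(\[O+:9]=[CH-:3])[C@H:6]1CN1` the four-membered ring holds O9, C3, C6 and the imine carbon. C6 is also the spiro atom of the aziridine. C3-C6 breaks, C3-H3 breaks and C6-H3 forms. Where does the ring bond begin?

A: The optimised structures have C3-C6 measuring 1.53 Å at the reactant end of the path and C3-C6 measuring 2.18 Å at the transition state. On that distance, the forecast of 2.20 Å for C3-C6 is 0.02 Å longer than the calculated value and counts as a hit.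

B: Now the hydrogen.

A: The bond it leaves goes from C3-H3 measuring 1.10 Å at the reactant end of the path to C3-H3 measuring 1.38 Å at the transition state. The forecast of 1.40 Å for C3-H3 is 0.02 Å longer than the calculated value and counts as a hit. On the receiving side the saddle point shows C6-H3 measuring 1.24 Å, and the path closes with C6-H3 measuring 1.09 Å at the product end of the path.

B: Lengths are one gauge. How far have the bonds changed electronically?

A: A convention comes in here: by bond order is meant the Wiberg bond order in the IAO basis, by charge the IAO charge, at B3LYP-D3(BJ)/def2-SVP. In the calculation, C6-H3 stands at 57% of its change in bond order at the transition state, and C3-H3 stands at 58% of its change in bond order. For the ring bond, C3-C6 stands at 62% of its change in bond order.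

B: And overall?

A: On average the three forming and breaking bonds stand at 59% of their change in bond order, alongside a synchronicity of 0.97 at the transition state. As for the course of the path, the path has a single stage.

B: Which position on the path does that give the saddle point?

A: The blind forecast that the transition state would be late does not hold: this is a central transition state.

B: Does C3 pick up charge on the way?

A: The computed values are a charge of -0.04 e on C3 at the reactant end of the path and a charge of -0.16 e on C3 at the transition state.

B: Then the energies. How are they counted?

A: Throughout, barriers are counted from the minimum at the reactant end of the path; unless something else is named they are given in electronic energy, in the gas phase, at ωB97M-V/def2-TZVP//B3LYP-D3(BJ)/def2-SVP. The two ends of the path are separated by a reaction energy in electronic energy between the minima at the two ends of the path at ωB97M-V/def2-TZVP//B3LYP-D3(BJ)/def2-SVP in the gas phase that comes to 60.1 kcal/mol.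

B: How high is the climb itself, and does the functional matter?

A: Two of the methods yield a barrier of 85.5 kcal/mol in electronic energy above the minimum at the reactant end of the path at B3LYP-D3(BJ)/def2-SVP in the gas phase and a barrier of 88.0 kcal/mol in electronic energy above the minimum at the reactant end of the path at M06-2X/def2-TZVP//B3LYP-D3(BJ)/def2-SVP in the gas phase. The third yields a barrier of 87.8 kcal/mol in electronic energy above the minimum at the reactant end of the path at ωB97M-V/def2-TZVP//B3LYP-D3(BJ)/def2-SVP in the gas phase. Against this last value, the blind forecast of 60.0 kcal/mol for the barrier in electronic energy above the minimum at the reactant end of the path at ωB97M-V/def2-TZVP//B3LYP-D3(BJ)/def2-SVP in the gas phase lies 27.8 kcal/mol under the calculated value.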